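`C[C:2](CC#N)=[CH2:1].N#Cc1cccc([C:6](=[O:10])[O:7][OH:3])c1>>C[C@:2]1(CC#N)[CH2:1][O:3]1.N#Cc1cccc([C:6]([OH:10])=[O:7])c1`

`C[C:2](CC#N)=[CH2:1].Clc1ccc([C:6](=[O:10])[O:7][OH:3])cc1>>C[C@@:2]1(CC#N)[CH2:1][O:3]1.Clc1ccc([C:6]([OH:10])=[O:7])cc1`

Each of the two reactions drawn here, read from left to right, is an epoxidation of an alkene by a peracid (the Prilezhaev reaction).

The single change between the two structures is the aryl group on C6 of the peracid: the 3-cyanophenyl member carries a 3-cyanophenyl group there, the 4-chlorophenyl member a 4-chlorophenyl group. In the 3-cyanophenyl member the cyano group stands meta to the ring carbon bonded to C6; in the 4-chlorophenyl member the chlorine stands para to that carbon. The alkene is the same molecule in both members: C1 is its methylene end, and C2 bears a methyl group and a cyanomethyl group. In each peracid, C6 is the carbonyl carbon, O10 is the carbonyl oxygen, and O7 and O3 are the two peroxy oxygens, with H3 on O3.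

O3 passes to the alkene: C1-O3 and C2-O3 form, and O3-O7 breaks. H3 passes from O3 to O10: O3-H3 breaks and H3-O10 forms. C1-C2 drops to a single bond. In the peracid, O7-C6 rises to a double bond and C6-O10 drops to a single bond. No bond to C6 forms or breaks, so the aryl group sits on an atom next to the reacting oxygens O7 and O10. Neither ring substituent stands on a reacting atom or next to one.

The alkene becomes an epoxide, a three-membered ring of two carbons and one oxygen. The two epoxides are drawn as mirror images, but the hand is arbitrary: each reaction gives both enantiomers. Each peracid becomes a carboxylic acid that keeps its aryl group.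

The zero of both barriers is the separated molecules; the numbers compared are electronic energies in the gas phase; both levels are asked on one set of geometries, optimised at B3LYP-D3(BJ)/def2-SVP; gaps of 1.0 kcal/mol or less are left uncalled.

For the 3-cyanophenyl member the barrier at B3LYP-D3(BJ)/def2-SVP is 10.4 kcal/mol, for the 4-chlorophenyl member it is 11.4 kcal/mol; the gap, 1.0 kcal/mol, is too close to call.

At B3LYP-D3(BJ)/def2-TZVP one finds a barrier of 12.0 kcal/mol for the 3-cyanophenyl member and of 13.2 kcal/mol for the 4-chlorophenyl member; the 3-cyanophenyl member's is the lower by 1.2 kcal/mol.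

Set against B3LYP-D3(BJ)/def2-SVP, B3LYP-D3(BJ)/def2-TZVP moves the 3-cyanophenyl member's barrier by +1.6 kcal/mol and the 4-chlorophenyl member's by +1.8 kcal/mol; taken as the 4-chlorophenyl member's barrier less the 3-cyanophenyl member's, the gap is +1.0 kcal/mol at B3LYP-D3(BJ)/def2-SVP and +1.2 kcal/mol at B3LYP-D3(BJ)/def2-TZVP, a move of 0.2 kcal/mol.

Across 551 counted pairs of 404 reactions in this class, the median size of a barrier's move is 1.8 kcal/mol, that of a gap's move 0.5 kcal/mol; 1.0 kcal/mol or less holds for eight of ten gaps; of the 390 pairs whose gap is called at B3LYP-D3(BJ)/def2-SVP, the order is kept at B3LYP-D3(BJ)/def2-TZVP by 355, turned round by none and too close to call for 35; the count holds this pair too.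

If a further pair of this class is in question, take the gap at B3LYP-D3(BJ)/def2-SVP as the estimate of the gap at B3LYP-D3(BJ)/def2-TZVP, usually to within 1.0 kcal/mol; the barriers themselves move at least twice as far: 1.8 kcal/mol in the median against 0.5 kcal/mol; these numbers are on the change of level alone, not on how true either level is.

This pair's gap moves by 0.2 kcal/mol, within the 1.0 kcal/mol that eight of ten keep; too close to call at B3LYP-D3(BJ)/def2-SVP, the pair's order is called at B3LYP-D3(BJ)/def2-TZVP: the 3-cyanophenyl member has the lower barrier.

How often such an estimate holds was counted on some computed cases of the class; for further cases it may hold less often.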